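Let us put on the board what the forecaster could see, and what not. It had the drawn structures, the list of bonds that change, the level and the medium; it had none of the energies and none of the geometries. The reactant is `C=[C:2](OC(=O)O)[CH2:4][OH:6]`. C2 is a vinylic carbon that carries the carbonate oxygen and the hydroxymethyl carbon C4; C4 carries H4, one further hydrogen and the hydroxyl oxygen O6. In the products, `C=[CH:2]OC(=O)O` and `[H]/[O+:6]=[C-:4]/[H]`, C2 bears the former H4 and C4 is left with one hydrogen and O6. So C4-C2 breaks, C4-H4 breaks and C2-H4 forms, and H4 has to pass between two carbons that are themselves coming apart.

How did the forecaster go on from there? The forecaster reasoned that a divalent carbon fragment is costly to make, even with the hydroxyl lone pair helping. It expected the product side to lie well above the reactant. The forecaster pictured H4 bridging C4 and C2 in a three-centre arrangement, with the carbon-carbon bond expected to be largely gone by then. From the costly products it inferred that the transition state should look like the products and so should be late. In that geometry H4 would already sit close to C2, and the gap between the two carbons would be stretched beyond a single bond. For the barrier the forecaster thought of carbene extrusions from alcohols and expected a very high value. It also expected the strong new vinylic bond to hydrogen to pull that value down somewhat.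

Now we turn to the optimised saddle point and take the bonds one at a time. We begin with the carbon-carbon bond, where the calculation starts from C4-C2 measuring 1.51 Å at the reactant end of the path and arrives at C4-C2 measuring 2.61 Å at the transition state. The forecast of 2.15 Å for C4-C2 is 0.46 Å shorter than the calculated value.

Next comes the hydrogen. On the side it leaves we find C4-H4 measuring 1.11 Å at the reactant end of the path and then C4-H4 measuring 1.22 Å at the transition state. On the side it is heading for, the saddle point has C2-H4 measuring 1.56 Å, against C2-H4 measuring 1.10 Å at the product end of the path. On that distance, the blind forecast of 1.35 Å for C2-H4 at the transition state is 0.21 Å shorter than the calculated value.

What moves at the top? The structure has a single imaginary frequency of 974i cm-1. Within that mode, C2-H4 makes up 73% of the stretching of the three forming and breaking bonds in the imaginary mode, and C4-C2 makes up 0% of the stretching of the three forming and breaking bonds in the imaginary mode.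

Lengths alone do not tell us how much bonding has changed, and for that we need one convention: by bond order is meant the Wiberg bond order in the IAO basis, by charge the IAO charge, at B3LYP-D3(BJ)/def2-SVP. On that count, C4-C2 has covered 65% of the way to its product bond order at the transition state, while C2-H4 has covered 32% of the way to its product bond order. For the hydrogen's two bonds, C2-H4 and C4-H4 are about equally far along at the transition state. Over the whole set, the three forming and breaking bonds have made 43% of their change in bond order on average at the transition state. Where does that place the saddle point on the path? The blind forecast that the transition state would be late does not hold: the saddle point is central.

That leaves the energy, and again we fix the terms before writing anything down: unless something else is named, an energy here is an electronic energy at ωB97M-V/def2-TZVP on geometries from B3LYP-D3(BJ)/def2-SVP in the gas phase, and a barrier is counted from the minimum at the reactant end of the path. The two ends of the path are separated by a reaction energy in electronic energy between the minima at the two ends of the path at ωB97M-V/def2-TZVP//B3LYP-D3(BJ)/def2-SVP in the gas phase that comes to 61.0 kcal/mol. The climb to the saddle point comes out as an 89.8 kcal/mol barrier in electronic energy above the minimum at the reactant end of the path at ωB97M-V/def2-TZVP//B3LYP-D3(BJ)/def2-SVP in the gas phase. Set against this, the blind forecast of 80.0 kcal/mol for the barrier in electronic energy above the minimum at the reactant end of the path at ωB97M-V/def2-TZVP//B3LYP-D3(BJ)/def2-SVP in the gas phase lies 9.8 kcal/mol under the calculated value.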